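The question is which bonds are made and broken in `C[N:3]=[C:8]=NCC#N.[O:9]=[CH:7][OH:2]>>C[NH:3]/[C:8](=N/CC#N)[O:9][CH:7]=[O:2]`, what sits at the reacting atoms, and how high the barrier of this step stands. The step drawn here, read from left to right, is an addition of a carboxylic acid to a carbodiimide over a ring of six, giving the O-acylisourea. N3-H2 and C8-O9 have to form, and O2-H2 has to break. In the carbodiimide, C8 is the middle carbon, doubly bonded to N3 and to a second nitrogen. N3 carries a methyl group, and the second nitrogen carries a methylene group that bears a cyano group. The other molecule is formic acid: C7 carries one hydrogen, O9 is its carbonyl oxygen and O2 its hydroxyl oxygen. N3-C8 drops to a single bond. O9-C7 also drops to a single bond, and C7-O2 rises to a double bond, so the two oxygens of the acid exchange their roles. O9 becomes the bridge between C8 and C7, and O2 becomes the carbonyl oxygen of a formyl group. In the product, C8 is bonded to O9, N3 and the second nitrogen. Each barrier stands above the separated molecules; every structure stays as optimised in the gas phase; a solvent model changes the energy alone; one level serves throughout, B3LYP-D3(BJ)/def2-SVP, and the energies are electronic. This step has a barrier of 5.6 kcal/mol in a conductor-like polarizable continuum model of acetonitrile and one of 6.3 kcal/mol in the SMD (solvation model based on density) continuum model of acetonitrile: a change of +0.7 kcal/mol. Looking at all 69 counted steps of this class, the barrier shifts by a median of +0.8 kcal/mol, in eight of ten steps by +0.5 kcal/mol to +1.2 kcal/mol; this step is not one of the counted; it lies within that span. Turning to a further step of this class, the class's rule gives that step's barrier in the SMD model of acetonitrile as the one in the conductor-like model of acetonitrile plus 0.8 kcal/mol, the margin being 0.4 kcal/mol (so far does the span reach from its median); what the margin covers is the shift's spread among the counted steps, not a model's error. Carried out on this step, the rule gives 5.6 kcal/mol plus 0.8 kcal/mol, that is 6.4 kcal/mol; computed in the SMD model of acetonitrile, the barrier is 6.3 kcal/mol; the gap, 0.1 kcal/mol, lies inside the margin; with nothing added the gap would be 0.7 kcal/mol. On the same geometries the more reliable ωB97M-V/def2-TZVP puts this step's gas-phase barrier 6.3 kcal/mol higher than B3LYP-D3(BJ)/def2-SVP does.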